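Start with what the drawing shows: `Brc1ccc(-c2cccc([C:7]3=[CH:2][C:4](=[O:10])[C:3](=[O:6])[O:8]3)c2)cc1>>Brc1ccc(-c2cccc([C:7]([CH:2]=[C:4]=[O:10])=[O:8])c2)cc1.[C-:3]#[O+:6]`. The drawn reactant has a five-membered ring of C7, C2, C4, C3 and O8. C3 carries the carbonyl oxygen O6, and its ring neighbours are C4 and O8. C4 next door carries the carbonyl oxygen O10. C7 bears the biaryl group with its bromine, and it is joined to O8 and doubly bonded to C2.

As drawn, from left to right, this step is a loss of carbon monoxide from a furan-2,3-dione to an alpha-oxoketene.

What has to change for that? Two bonds break, O8-C3 and C3-C4, so C3 leaves with O6 as carbon monoxide. On the drawn product side, O8-C7 rises to a double bond, C4-C2 rises to a double bond, and C2-C7 drops to a single bond.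

What would one expect from these structures alone? The forecaster reasoned that two adjacent carbonyl groups in a small ring would be an uneasy arrangement. It reasoned that O8-C3 would be weak because C3 would already be electron poor. The forecaster expected the strong triple bond of carbon monoxide to develop as the ring bonds lengthen. The forecaster argued that cleaving two bonds in one step would still need activation. For the end of the step, the forecaster expected an uphill electronic reaction energy. It reasoned that electronic energy would leave out the gain from releasing a gas. The forecaster thought the ketene would be an energy-rich cumulene. It judged that the aryl group on C7 would give some stabilisation by conjugating with the new ketone.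

The count needs a convention: energies are given in electronic energy at ωB97M-V/def2-TZVP//B3LYP-D3(BJ)/def2-SVP in the gas phase, unless something else is named, and a barrier is counted from the reactant at its lowest located minimum. How high is the climb on that count? The calculation gives a barrier in electronic energy above the reactant at its lowest located minimum at ωB97M-V/def2-TZVP//B3LYP-D3(BJ)/def2-SVP in the gas phase that comes to 28.1 kcal/mol. The blind forecast of 31.0 kcal/mol for the barrier in electronic energy above the reactant at its lowest located minimum at ωB97M-V/def2-TZVP//B3LYP-D3(BJ)/def2-SVP in the gas phase lies 2.9 kcal/mol over the calculated value.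

Is the start of that count open to question? The minimum at the reactant end of the path is a starting point of its own, and from it the calculation reports a barrier in electronic energy above the minimum at the reactant end of the path at ωB97M-V/def2-TZVP//B3LYP-D3(BJ)/def2-SVP in the gas phase that comes to 28.1 kcal/mol.

What happens when the method changes and the geometries stay? Across the methods, the barrier in electronic energy above the reactant at its lowest located minimum in the gas phase, always with the saddle point and the minima on both sides as optimised at B3LYP-D3(BJ)/def2-SVP, comes to 28.3 kcal/mol at B3LYP-D3(BJ)/def2-SVP, 30.8 kcal/mol at M06-2X/6-31G(d), 34.6 kcal/mol at PBE0-D3(BJ)/def2-SVP, 30.0 kcal/mol at ωB97X-D/def2-TZVP and 28.1 kcal/mol at ωB97M-V/def2-TZVP. Each shift deserves its own check. Set against B3LYP-D3(BJ)/def2-SVP, M06-2X/6-31G(d)//B3LYP-D3(BJ)/def2-SVP raises the barrier, counted from the reactant at its lowest located minimum, by 2.5 kcal/mol, both in electronic energy in the gas phase. Next, set against B3LYP-D3(BJ)/def2-SVP, PBE0-D3(BJ)/def2-SVP//B3LYP-D3(BJ)/def2-SVP raises the barrier, counted from the reactant at its lowest located minimum, by 6.3 kcal/mol, both in electronic energy in the gas phase. The third comparison runs the same way: set against B3LYP-D3(BJ)/def2-SVP, ωB97X-D/def2-TZVP//B3LYP-D3(BJ)/def2-SVP raises the barrier, counted from the reactant at its lowest located minimum, by 1.7 kcal/mol, both in electronic energy in the gas phase.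

What does a continuum around the molecule do? Going from the gas phase to a conductor-like polarizable continuum model of toluene at B3LYP-D3(BJ)/def2-SVP, in electronic energy, raises the barrier, counted from the reactant at its lowest located minimum, by 1.8 kcal/mol, and going from the gas phase to the SMD (solvation model based on density) continuum model of toluene at B3LYP-D3(BJ)/def2-SVP, in electronic energy, raises the barrier, counted from the reactant at its lowest located minimum, by 3.0 kcal/mol. The second medium brings its own pair: going from the gas phase to a conductor-like polarizable continuum model of acetonitrile at B3LYP-D3(BJ)/def2-SVP, in electronic energy, raises the barrier, counted from the reactant at its lowest located minimum, by 3.4 kcal/mol, and going from the gas phase to the SMD (solvation model based on density) continuum model of acetonitrile at B3LYP-D3(BJ)/def2-SVP, in electronic energy, raises the barrier, counted from the reactant at its lowest located minimum, by 4.7 kcal/mol.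

Where does the step lead? The path closes with a reaction energy of 12.3 kcal/mol in electronic energy between the minima at the two ends of the path at ωB97M-V/def2-TZVP//B3LYP-D3(BJ)/def2-SVP in the gas phase. The same two ends show a reaction energy of 19.0 kcal/mol in electronic energy between the minima at the two ends of the path at B3LYP-D3(BJ)/def2-SVP in the gas phase. The products give a reaction energy of 14.2 kcal/mol in electronic energy between the separate, relaxed molecules of the two sides at ωB97M-V/def2-TZVP//B3LYP-D3(BJ)/def2-SVP in the gas phase. The blind forecast of 7.0 kcal/mol for the reaction energy in electronic energy between the separate, relaxed molecules of the two sides at ωB97M-V/def2-TZVP//B3LYP-D3(BJ)/def2-SVP in the gas phase lies 7.2 kcal/mol under the calculated value.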